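The bonds to be made and broken are what you look for in this drawing: `C/[N:7]=[N+:8](\C)[N-:6]C(=O)C(F)(F)F.c1coc([C:1]#[CH:4])c1>>C[N:7]1[N:8](C)[N:6](C(=O)C(F)(F)F)[C:1](c2ccco2)=[CH:4]1`. As drawn, from left to right, this step is a 1,3-dipolar cycloaddition of an azimine to an alkyne.

Which bonds are they? Two bonds form, N7-C4 and N6-C1. None breaks outright: N7-N8, a double bond in the azimine, drops to a single bond, and C4-C1, a triple bond in the alkyne, drops to a double bond.

What does each partner bring? The azimine is an open chain of three nitrogens, N7, N8 and N6. N7 bears a methyl group, and N8, the middle atom, bears a second methyl group and the formal positive charge. N6 bears the formal negative charge and a trifluoroacetyl group, joined through its carbonyl carbon. The alkyne is an ethynylfuran: C4 is its terminal carbon, with one hydrogen, and C1 carries the furan ring, joined at the ring carbon next to the oxygen.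

Which end meets which? The methyl-bearing N7 bonds to the hydrogen-bearing C4, and the acylated N6 bonds to the furan-bearing C1. The product is a ring of five atoms, N7, N8, N6, C1 and C4, with no formal charge on it.

Barriers are heights above the separated molecules; the barriers told here are electronic energies, all at B3LYP-D3(BJ)/def2-SVP; no structure was relaxed in a solvent model: each such model acts on the gas-phase geometries as they are. The barrier of this step is 5.0 kcal/mol in the gas phase, 7.9 kcal/mol in a conductor-like polarizable continuum model of toluene: a change of +2.9 kcal/mol. In the class as counted, 406 steps, a median shift of +2.0 kcal/mol is found, and a span of +0.8 kcal/mol to +3.3 kcal/mol for eight of ten; this step belongs to those counted and lies within that span. When a further step of the class is taken up, add 2.0 kcal/mol to its barrier in the gas phase to estimate the one in the conductor-like model of toluene, plus or minus 1.3 kcal/mol (so far does the span reach from its median); the margin takes up the spread of the shift: how near a continuum model comes to a real solvent is another matter; the margin of this class is larger than half of its median shift (1.3 kcal/mol against 2.0 kcal/mol): in eight of ten counted steps the barrier shifts the same way, by +0.8 kcal/mol at one end and +3.3 kcal/mol at the other. This step's barrier by the rule is 5.0 kcal/mol plus 2.0 kcal/mol, which is 7.0 kcal/mol, while the conductor-like model of toluene gives 7.9 kcal/mol; the gap, 0.9 kcal/mol, lies inside the margin; with nothing added the gap would be 2.9 kcal/mol. On the same geometries the more reliable ωB97M-V/def2-TZVP gives this step a gas-phase barrier of 12.4 kcal/mol.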